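`CC(=O)N[CH2:3][CH2:1][Se@@:9](C)=[O:6]>>CC(=O)N[CH:3]=[CH2:1].C[Se:9][OH:6]`

`COC(OC)[CH2:3][CH2:1][Se@:9](C)=[O:6]>>COC(OC)[CH:3]=[CH2:1].C[Se:9][OH:6]`

Each of the two reactions drawn here, read from left to right, is a selenoxide syn elimination.

The single change between the two structures is the group on C3: an acetamido group in the acetamido member, a dimethoxymethyl group in the dimethoxymethyl member. In the acetamido member a nitrogen links C3 to an acetyl group; in the dimethoxymethyl member C3 carries a carbon with two methoxy groups. Each reactant is a selenoxide: Se9 bears a methyl group, the oxygen O6 and the methylene carbon C1, and C1 is bonded to C3, which holds H3. In both reactions O6 takes H3 from C3: H3-O6 forms and H3-C3 breaks. In the same step C1-Se9 breaks, Se9-O6 drops to a single bond, and C3-C1 rises to a double bond. The changed group therefore sits directly on a reacting atom, one that loses a bond to hydrogen. Each reaction gives two products. One is a terminal alkene, with C1 as its methylene end and the acetamido or dimethoxymethyl group on C3. The other, common to both members, is a small selenium compound in which Se9 keeps its methyl group and O6, and O6 now carries the former H3.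

Two barriers that lie 1.0 kcal/mol or less apart count as too close to call; the two barriers have the same kind of zero: the reactant at its lowest located minimum; no structure is optimised anew for the other kind of energy: geometries and harmonic frequencies are those of B3LYP-D3(BJ)/def2-SVP; every barrier below is computed at B3LYP-D3(BJ)/def2-SVP in the gas phase; for the free energies every molecule counts as an ideal gas at 1 atm and 298.15 K.

The acetamido member comes to a barrier of 22.0 kcal/mol in electronic energy, the dimethoxymethyl member to one of 19.2 kcal/mol; between the two lies a gap of 2.8 kcal/mol, the dimethoxymethyl member being the lower.

In free energy the barrier is 18.0 kcal/mol for the acetamido member and 14.9 kcal/mol for the dimethoxymethyl member; the gap is 3.1 kcal/mol, and the lower barrier is the dimethoxymethyl member's.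

Between electronic energy and free energy the two barriers move by -4.0 kcal/mol (the acetamido member) and -4.3 kcal/mol (the dimethoxymethyl member); taken as the dimethoxymethyl member's barrier less the acetamido member's, the gap is -2.8 kcal/mol in electronic energy and -3.1 kcal/mol in free energy, a move of 0.3 kcal/mol.

Over 76 counted pairs, made of 74 reactions of this class, the same change of the kind of energy moves a barrier by 3.9 kcal/mol in the median and a pair's gap by 0.4 kcal/mol, sizes without sign; eight of ten gaps move by 0.9 kcal/mol or less; of the 50 pairs whose gap is called in electronic energy, the order in free energy is the same in 40, the reverse in 1 and too close to call in 9; this pair is one of those counted.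

For a further pair of this class, carry the gap over from electronic energy to free energy unchanged and allow 0.9 kcal/mol, which covers eight cases of ten; a single barrier is another matter: its median move, 3.9 kcal/mol, is at least twice the gap's, 0.4 kcal/mol; what is counted is what the change of the kind of energy does to a pair's gap, not the error of the harmonic treatment.

This pair's gap moves by 0.3 kcal/mol, within the allowance of 0.9 kcal/mol; the dimethoxymethyl member has the lower barrier in electronic energy and in free energy alike: the order holds.

How often such an estimate holds was counted on some computed cases of the class; for further cases it may hold less often.

Outside that comparison, on the same geometries, the more reliable ωB97M-V/def2-TZVP gives electronic barriers of 30.0 kcal/mol for the acetamido member and 25.4 kcal/mol for the dimethoxymethyl member.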